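We begin at the bond that turns, a carbonyl carbon sitting on a ring nitrogen, and we put it on the board twice. First comes `CC(=O)c1c(C)nc(s1)NC(N[C@H]1[C@@H]([CH2:6][N:4]([C:1](=[O:3])[CH:2]2CCOCC2)[CH2:5]C1)CN1CCC[C@@H](Cc2ccc(cc2)F)C1)=O`, case A, where C1 sits on N4 of a six-membered ring and carries a tetrahydropyran ring through C2. Then comes `C(c1nc2C[CH2:9][N:8]([CH2:7]c2o1)[C:12]([c:10]1cc2c([nH]1)cccc2)=[O:11])Oc1ccccc1`, case B, where C12 sits on N8 of a six-membered ring fused to an oxazole and carries an indole through C10. Each shows a turn about the carbon-nitrogen bond in a tertiary amide. Both nitrogens bear a carbonyl group and two ring methylene groups, C5 and C6 in one case, C7 and C9 in the other. The difference at the moving part lies on the carbonyl carbon: C2 is a saturated ring carbon, whereas C10 is an indole carbon bonded to the indole nitrogen. The neural network potential OrbMol v2 provided both energies and geometries. We walk through case A first. Which neighbour keeps the oxygen company? The side of O3 of case A is held by C5 in the starting form and by C6 in the final form. The torsion O3-C1-N4-C5 of case A moves from about 0° through 63° at the top of the barrier to about -165°, and in the starting form the torsion O3-C1-N4-C6 of case A is about 180°, at the top of the barrier -65°, in the final form about 0°. At the top of the barrier both groups on N4 of case A lean toward O3, one on each face of the carbonyl plane. What does the axis itself do? C1-N4 of case A goes from 1.37 Å in the starting form to 1.44 Å at the top of the barrier and to 1.37 Å in the final form. In the starting form the total of the bond angles around N4 of case A is 360°, at the top of the barrier about 340°, in the final form 358°. In the starting form C1-O3 of case A is 1.22 Å, at the top of the barrier 1.20 Å, in the final form 1.22 Å. C1-C2 of case A is 1.52 Å in the starting form, 1.51 Å at the top of the barrier and 1.52 Å in the final form, and the group joined through C1-C2 of case A turns as well. Now we take the same walk through case B. The side of O11 of case B is held by C7 in the starting form and by C9 in the final form. In the starting form C12-N8 of case B is 1.38 Å, at the top of the barrier 1.45 Å, in the final form 1.38 Å, and C12-C10 of case B turns as well on the way. OrbMol v2 imitates ωB97M-V in def2-TZVPD. With both walks drawn, we turn to the energy ledger. The zero is the starting form, in gas-phase electronic energy. We write down a climb of 17.0 kcal/mol to the saddle point for case A and a climb of 9.1 kcal/mol to the saddle point for case B. Each barrier comes from one starting conformer only. Where does each step finish? The step of case A ends 1.6 kcal/mol above its start, and the step of case B ends 1.5 kcal/mol above its start. We also note 15.4 kcal/mol for the reverse step of case A on the board. A single transition state was found for each molecule, and others may exist. Which case climbs higher, the one with the saturated ring or the one with the indole? Case A has the higher barrier, 7.9 kcal/mol above that of case B. Our drawings still carry a urea, a thiazole and a fluorobenzyl piperidine in case A, and a phenoxymethyl group in case B. These molecules differ in more than the groups beside the axis.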